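Look at the two molecules as drawn, `C[C:3](C)=[CH2:9]` and `CN(O)[C:6](=[O:8])[OH:2]`, and ask what sits on the reacting atoms. C3 carries two methyl groups and is doubly bonded to C9, a methylene end. In the acid partner, C6 is bonded to three heteroatoms: the carbonyl oxygen O8, the hydroxyl oxygen O2 that bears H2, and a nitrogen that itself carries a methyl group and a hydroxyl group. The product is `CN(O)[C:6]([O:8][C:3](C)(C)[CH3:9])=[O:2]`.

Which bonds must change? C9-H2 forms, C3-O8 forms, and O2-H2 breaks. C3-C9 drops to a single bond. On the acid side the two oxygens swap roles: C6-O2 rises to a double bond, and C6-O8 drops to a single bond. The reacting atoms form a ring of six atoms at the transition state.

What would you say with nothing but these drawings? The forecaster reasoned that the two methyl groups on C3 would stabilise positive charge there as H2 moves toward C9. It thought that nothing in the acid partner offers a strong sink for charge, so the proton transfer should run ahead of the carbon-oxygen bond. The forecaster expected C9-H2 to change before C3-O8 along the path. For the barrier, the forecaster argued that an oxygen-hydrogen bond and a pi bond would have to be given up with only partial compensation at the saddle point, and it reasoned that the tertiary carbon and the ring should ease this. The forecaster judged that the transition state would be central, since the proton should be well transferred while the carbon-oxygen bond would still be young. It also expected one continuous descent to the product, a path in one stage.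

Now walk the path. Two conventions as we set out: the level is B3LYP-D3(BJ)/def2-SVP in the gas phase and the energies are given in electronic energy, unless something else is named; a barrier is counted from the complex of the two partners; and the bond orders are of Wiberg's kind, in the IAO basis.

Keep your eye on H2 between its two neighbours, O2 and C9, on the way up: at 24% of the stretch of the path in which the bonds change the electronic energy at B3LYP-D3(BJ)/def2-SVP in the gas phase is 19.8 kcal/mol above the complex of the two partners, with C9-H2 at 1.57 Å (bond order 0.21), C3-O8 at 2.24 Å (0.09), O2-H2 at 1.06 Å (0.62).

Where is the top? In the calculation, the transition state comes at 34% of the stretch of the path in which the bonds change. How high is it? The path's own summit is a 25.9 kcal/mol barrier in electronic energy above the complex of the two partners at B3LYP-D3(BJ)/def2-SVP in the gas phase. A second energy on the same geometry gives a 29.5 kcal/mol barrier in electronic energy above the complex of the two partners at ωB97M-V/def2-TZVP//B3LYP-D3(BJ)/def2-SVP in the gas phase. On the height, the blind forecast of 31.0 kcal/mol for the barrier in electronic energy above the complex of the two partners at B3LYP-D3(BJ)/def2-SVP in the gas phase came out 5.1 kcal/mol too high. As to the location of the saddle point, the blind forecast that the transition state would be central holds: judged by how far the bond changes have come, the transition state is central.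

What of the two bonds to H2? The computed bond orders say that along the path O2-H2 and C9-H2 change together. Now the sequence of proton and oxygen. The blind forecast that C9-H2 would change before C3-O8 along the path has the numbers leaning in its favour: the bond orders put C9-H2 ahead, though the lead is not wide enough on every measure for a firm call.

Next look at the contact between C3 and O8 near the product end: at 98% of the stretch of the path in which the bonds change the electronic energy at B3LYP-D3(BJ)/def2-SVP in the gas phase is 4.1 kcal/mol above the complex of the two partners, with C9-H2 at 1.09 Å (bond order 0.91), C3-O8 at 1.59 Å (0.79), O2-H2 at 1.90 Å (0.04).

One matter remains, the outline of the whole path. The blind forecast that the path would run in one stage holds: the path has a single stage.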